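A: How high is the barrier of this addition, and how much does that number depend on the level of theory?

B: Look at the groups around the reacting atoms in the drawing: `FC(F)(F)[C:2]#[N+:3][N-:9]c1ccccc1.c1coc([CH:5]=[O:1])n1>>FC(F)(F)[C:2]1=[N:3][N:9](c2ccccc2)[C@H:5](c2ncco2)[O:1]1`. On the left, C2 carries the trifluoromethyl group and is drawn with a triple bond to N3. N3 bears the formal plus charge. Its neighbour N9 bears the formal minus charge and carries the phenyl ring. In the other molecule, C5 is the aldehyde carbon, with one hydrogen, the oxazole ring and a double bond to O1.

Now compare the two sides. Two bonds form, C2-O1 and N9-C5. O1-C5 drops to a single bond, and C2-N3 is drawn triple on the left and double on the right. The step drawn here, read from left to right, is a 1,3-dipolar cycloaddition of a nitrile imine to a carbonyl group. At the saddle point the reacting atoms form a ring of five atoms. That saddle point and the minima on both sides were optimised at B3LYP-D3(BJ)/def2-SVP, and every other level in this answer is a single point on those structures.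

So your question splits in three. What does each single point do to the barrier? What barrier does each level then give? And what becomes of the number when the count starts somewhere else?

One convention comes first: unless the sentence names something else, read every energy as electronic energy at B3LYP-D3(BJ)/def2-SVP in the gas phase and every barrier as measured from the separated molecules.

Take the shifts in turn. Set against B3LYP-D3(BJ)/def2-SVP, ωB97M-V/def2-TZVP//B3LYP-D3(BJ)/def2-SVP raises the barrier, counted from the separated molecules, by 4.0 kcal/mol; both barriers are in electronic energy in the gas phase. For the other single point, set against B3LYP-D3(BJ)/def2-SVP, ωB97X-D/6-311+G(d,p)//B3LYP-D3(BJ)/def2-SVP raises the barrier, counted from the separated molecules, by 4.6 kcal/mol; both barriers are in electronic energy in the gas phase.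

What, then, are the barriers themselves? One set of structures, the saddle point and the minima on both sides as optimised at B3LYP-D3(BJ)/def2-SVP, gives a barrier in electronic energy above the separated molecules in the gas phase of 1.1 kcal/mol at B3LYP-D3(BJ)/def2-SVP, 5.1 kcal/mol at ωB97M-V/def2-TZVP and 5.7 kcal/mol at ωB97X-D/6-311+G(d,p).

The two ends of the path deserve the same treatment, so how far apart do they lie? The optimised structures give a -50.5 kcal/mol reaction energy at B3LYP-D3(BJ)/def2-SVP in the gas phase, in electronic energy, between the separate, relaxed molecules of the two sides. The two single points give a -57.0 kcal/mol reaction energy at ωB97M-V/def2-TZVP//B3LYP-D3(BJ)/def2-SVP in the gas phase, in electronic energy, between the separate, relaxed molecules of the two sides and a -54.1 kcal/mol reaction energy at ωB97X-D/6-311+G(d,p)//B3LYP-D3(BJ)/def2-SVP in the gas phase, in electronic energy, between the separate, relaxed molecules of the two sides.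

Last comes the starting point. What happens if the count begins at the two partners lying in contact, and what does that do to the barrier at the geometry's own level? The calculation has a barrier of 9.4 kcal/mol at B3LYP-D3(BJ)/def2-SVP in the gas phase, in electronic energy, above the complex of the two partners. Counted from the complex of the two partners the barrier in electronic energy at B3LYP-D3(BJ)/def2-SVP in the gas phase is 8.3 kcal/mol higher than counted from the separated molecules. Keep basis-set superposition in mind: with a double-zeta basis, partners that sit close use each other's basis functions, so the complex and the saddle point both come out a few kcal/mol too low relative to the separated molecules.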